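Student: In `C/N=C1/C[O:6][CH2:1][O:2]1` a hydrogen is said to hop from carbon to the neighbouring oxygen while the ring opens. How do I follow that along the path?

Tutor: Begin with the small ring in which everything happens. It has three atoms: C1, O2 and H1. C1 is the methylene carbon of the five-membered ring, held between the two ring oxygens O6 and O2, and H1 is one of its hydrogens. With labels the reactant is `C/N=C1/C[O:6][CH2:1][O:2]1` and the product is `C/N=C(/C[O+:6]=[CH-:1])[OH:2]`. Reading one against the other gives the list of changes. O2-H1 forms. C1-H1 breaks. C1-O2 breaks, so the five-membered ring opens. In the product, O2 carries a hydroxyl hydrogen, and C1 stays attached to O6 alone, drawn with a negative formal charge on C1 and a positive one on O6.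

That leaves the questions. Where do the three atoms stand at the start of the stretch in which the bonds change, and what is the energy there? Where on that stretch does the transition state lie? How high is the barrier? And what remains of the old bonds beyond the top?

Two conventions come before any number. On the energies, the level is B3LYP-D3(BJ)/def2-SVP in the gas phase and the energies are given in electronic energy, unless something else is named; a barrier is counted from the minimum at the reactant end of the path. On the bonds, by bond order is meant the Wiberg bond order in the IAO basis, by charge the IAO charge.

Now look at the triangle near the reactant end, and read three things: the distance from H1 to O2, the grip of C1 on H1, and the ring bond from C1 to O2. The calculation gives the following state of the molecule: 1% into the stretch of the path in which the bonds change, the electronic energy at B3LYP-D3(BJ)/def2-SVP in the gas phase stands at 13.2 kcal/mol above the minimum at the reactant end of the path; O2-H1 is 2.28 Å long (bond order 0.00), C1-H1 is 1.11 Å long (0.94), C1-O2 is 1.69 Å long (0.78).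

Next, the position of the top. According to the calculation, the transition state comes at 59% of the stretch of the path in which the bonds change. Each bond also has its own midpoint on the stretch. For the new bond to hydrogen, O2-H1 reaches half of its change at 58% of that stretch. For the old one, C1-H1 reaches half of its change at 59% of that stretch. For the ring bond, C1-O2 reaches half of its change at 55% of that stretch. As to the form of the path, the path has a single stage, and judged by how far the bond changes have come, the transition state is central.

How high is that top? The calculation gives a barrier of 81.4 kcal/mol in electronic energy above the minimum at the reactant end of the path at B3LYP-D3(BJ)/def2-SVP in the gas phase. With the second functional on the same geometries, it gives a barrier of 84.5 kcal/mol in electronic energy above the minimum at the reactant end of the path at ωB97M-V/def2-TZVP//B3LYP-D3(BJ)/def2-SVP in the gas phase.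

Finally, go past the top and look at the same three distances again, asking where H1 now sits and how open the ring is. On the product side, 76% into the stretch of the path in which the bonds change, the electronic energy at B3LYP-D3(BJ)/def2-SVP in the gas phase stands at 76.1 kcal/mol above the minimum at the reactant end of the path; O2-H1 is 0.99 Å long (bond order 0.73), C1-H1 is 1.72 Å long (0.14), C1-O2 is 2.32 Å long (0.16).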